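`C/[N:1]=[CH:3]/[C:8]([N+](=O)[O-])=[CH:2]\[O:5][C:6](C)=O>>C[N:1](/[CH:3]=[C:8](/[N+](=O)[O-])[CH:2]=[O:5])[C:6](C)=O`

`C/[N:1]=[CH:3]/[C:8](F)=[CH:2]\[O:5][C:6](C)=O>>C[N:1](/[CH:3]=[C:8](/F)[CH:2]=[O:5])[C:6](C)=O`

As drawn, from left to right, either reaction is a 1,5-shift of an acyl group from oxygen to nitrogen.

The nitro member and the fluoro member share one chain of five atoms, N1, C3, C8, C2 and O5, with a methyl group on N1 and an acetyl group on O5. N1 is an imine nitrogen, double-bonded to C3. C3 carries one hydrogen and is joined to C8, which is double-bonded to C2. C2 carries one hydrogen and O5, and O5 is the ester oxygen bonded to the acetyl carbon C6. Each reactant is therefore an imine and an enol ester in one molecule. In both members, the new bond N1-C6 forms and O5-C6 breaks, so the acetyl group passes from O5 to N1. Along the chain, C2-O5 rises to a double bond, C3-C8 rises to a double bond, N1-C3 drops to a single bond and C8-C2 drops to a single bond. The one group that differs stands on C8: a nitro group, bonded through its nitrogen, in the nitro member, and a fluorine atom in the fluoro member. C8 belongs to neither N1-C6 nor O5-C6; its neighbours C3 and C2 are the atoms bonded to N1 and O5. The product of each member is an amide: N1 bears the methyl group, the acetyl group and C3, and C8 bears the aldehyde group formed by C2 and O5.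

Which barrier is the lower is said only for gaps over 1.0 kcal/mol; the geometries come from B3LYP-D3(BJ)/def2-SVP for both levels; either member's barrier starts from the reactant at its lowest located minimum; all barriers here are electronic energies in the gas phase.

At B3LYP-D3(BJ)/def2-SVP the barrier is 5.0 kcal/mol for the nitro member and 14.0 kcal/mol for the fluoro member, a gap of 9.0 kcal/mol with the nitro member as the lower.

At B3LYP-D3(BJ)/def2-TZVP, the nitro member has a barrier of 5.3 kcal/mol and the fluoro member one of 15.6 kcal/mol: the two lie 10.3 kcal/mol apart, and the nitro member has the lower barrier.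

Between B3LYP-D3(BJ)/def2-SVP and B3LYP-D3(BJ)/def2-TZVP the two barriers move by +0.3 kcal/mol (the nitro member) and +1.6 kcal/mol (the fluoro member); with its sign, as the fluoro member's barrier less the nitro member's, the gap reads +9.0 kcal/mol and then +10.3 kcal/mol: a move of 1.3 kcal/mol.

Among 151 counted pairs that 137 reactions of the class form, the median size of a barrier's move is 2.2 kcal/mol, that of a gap's move 0.5 kcal/mol; 1.2 kcal/mol or less is the move of eight gaps in ten; of the 92 pairs with a called gap at B3LYP-D3(BJ)/def2-SVP the order is the same at B3LYP-D3(BJ)/def2-TZVP for 85, the other way round for none and too close to call for 7; this pair is among those counted.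

As for a further pair of this class, the gap at B3LYP-D3(BJ)/def2-TZVP is usually found within 1.2 kcal/mol of the gap at B3LYP-D3(BJ)/def2-SVP; a single barrier is another matter: its median move, 2.2 kcal/mol, is at least twice the gap's, 0.5 kcal/mol; these numbers are on the change of level alone, not on how true either level is.

With 1.3 kcal/mol, the move of this pair's gap lies beyond the allowance of 1.2 kcal/mol; the pair's order holds: the nitro member has the lower barrier at B3LYP-D3(BJ)/def2-SVP and at B3LYP-D3(BJ)/def2-TZVP.

How often such an estimate holds was counted on some computed cases of the class; for further cases it may hold less often.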